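In `C/[N:9]=[CH:3]/[O:1][C:2](=O)c1cccc(C(F)(F)F)c1>>C[N:9]([CH:3]=[O:1])[C:2](=O)c1cccc(C(F)(F)F)c1`, one bond has to be made, N9-C2, and one has to be broken, O1-C2. As drawn, from left to right, this step is a Mumm rearrangement. The reactant is an open chain in which the four reacting atoms run in the order N9, C3, O1, C2. N9 carries a methyl group and is doubly bonded to C3. C3 bears one hydrogen and a single bond to O1, and O1 is singly bonded to the acyl carbon C2. C2 carries a doubly bonded oxygen of its own and an aryl group, a benzene ring with a trifluoromethyl group meta to the point of attachment. Across the drawing, C2 passes from O1 to N9. The drawn bonds at C3 change as well: C3-O1 rises to a double bond and C3-N9 drops to a single bond. The product is an imide. Its nitrogen, N9, has three carbon neighbours: the methyl carbon, C3 and C2. C3 is a formyl carbon with O1 as its carbonyl oxygen, and C2 is the second carbonyl carbon on N9. The drawing shows no formal charge on either side. A barrier is counted from the reactant at its lowest located minimum; no structure was relaxed in a solvent model: each such model acts on the gas-phase geometries as they are; one level serves throughout, B3LYP-D3(BJ)/def2-SVP, and the energies are electronic. From a conductor-like polarizable continuum model of acetonitrile to the SMD (solvation model based on density) continuum model of acetonitrile this step's barrier goes from 22.0 kcal/mol to 21.5 kcal/mol, and the shift is -0.5 kcal/mol. Looking at all 155 counted steps of this class, eight of ten shifts lie from -0.8 kcal/mol to -0.3 kcal/mol, around a median of -0.5 kcal/mol; this step is one of the counted; it lies within that span. Turning to a further step of this class, the barrier in the conductor-like model of acetonitrile less 0.5 kcal/mol serves as the estimate of the one in the SMD model of acetonitrile; the margin on that is 0.3 kcal/mol, the farthest that the span runs from its median; the margin is as wide as the shift scatters in the class and says nothing of a model's accuracy; more than half of the median shift is margin here (0.3 kcal/mol of 0.5 kcal/mol): the direction carries to a further step, the size much less so. Put to this step, the rule gives 22.0 kcal/mol less 0.5 kcal/mol, or 21.5 kcal/mol: to the tenth the barrier computed in the SMD model of acetonitrile; with nothing taken off the gap would be 0.5 kcal/mol.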